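I start with the drawing. The acetoxy member is `COC(=O)[C:4]1=[C:5](OC(C)=O)[N:1](C)[C:2](=[O:8])[C:7]1=[O:6]`. The ring has five atoms. N1 carries a methyl group, C2 carries O8, C7 carries O6, C4 carries the ester group, and C5 carries the acetoxy group. The other member is `COC(=O)[C:4]1=[C:5](C(F)(F)F)[N:1](C)[C:2](=[O:8])[C:7]1=O`. It has a trifluoromethyl group on C5 and is otherwise the same. That group is the one change. C5 is bonded to N1, an atom that loses a bond.

Now I read the step: `COC(=O)[C:4]1=[C:5](OC(C)=O)[N:1](C)[C:2](=[O:8])[C:7]1=[O:6]>>COC(=O)[C:4](/[C:5](OC(C)=O)=[N:1]/C)=[C:7]=[O:6].[C-:2]#[O+:8]`. Two bonds break, N1-C2 and C2-C7. C2 leaves with O8 as carbon monoxide. N1-C5 rises to a double bond. C4-C5 drops to a single bond. C7-C4 rises to a double bond. C2-O8 rises to a triple bond. That is my map of the step.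

What would the group on C5 do? The forecaster reasoned that C5 would take on imine character as C2 departed. It expected positive character to build at C5. It reasoned that a group able to accommodate that character should help. The forecaster thought the oxygen of the acetoxy group would donate its lone pairs into that system. It argued that the trifluoromethyl group would offer no lone pair and would withdraw density from C5. The forecaster concluded that the acetoxy member would have the lower barrier, and it guessed a definite gap between the two.

The level here is ωB97M-V/def2-TZVP//B3LYP-D3(BJ)/def2-SVP in the gas phase and the kind of energy electronic energy, save where another is named; a barrier is measured from the reactant at its lowest located minimum. The blind forecast that the acetoxy member would have the lower barrier holds: the barrier in electronic energy above the reactant at its lowest located minimum at ωB97M-V/def2-TZVP//B3LYP-D3(BJ)/def2-SVP in the gas phase for the trifluoromethyl member, 41.1 kcal/mol, is higher than that for the acetoxy member, 39.7 kcal/mol. On the size of the gap, the blind forecast of 2.5 kcal/mol for the gap by which the acetoxy member would lie below the other, both barriers taken in electronic energy above the reactant at its lowest located minimum at ωB97M-V/def2-TZVP//B3LYP-D3(BJ)/def2-SVP in the gas phase, came out 1.1 kcal/mol too large, which counts as a hit. In the calculation, the barrier in electronic energy above the reactant at its lowest located minimum at ωB97M-V/def2-TZVP//B3LYP-D3(BJ)/def2-SVP in the gas phase of the acetoxy member lies 1.4 kcal/mol below that of the trifluoromethyl member.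

Now I look inside the transition states. By bond order is meant the Wiberg bond order in the IAO basis, by charge the IAO charge, at B3LYP-D3(BJ)/def2-SVP. Where do they stand on the path? The transition state is late in both members.

I begin with the bond at N1, the atom beside the change. The two members are about the same in the share of its change in bond order that N1-C2 has made and the charge on C2, all at the transition state. Then C2-C7. C2-C7 has covered 70% of the way to its product bond order at the transition state of the acetoxy member, and C2-C7 has covered 65% of the way to its product bond order at the transition state of the trifluoromethyl member.

C7 is the other atom that parts from C2. Its charge comes next. The calculation shows C7 with a charge of 0.46 e at the transition state of the acetoxy member and C7 with a charge of 0.44 e at the transition state of the trifluoromethyl member.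

I check where the step ends. The reaction energy in electronic energy between the separate, relaxed molecules of the two sides at ωB97M-V/def2-TZVP//B3LYP-D3(BJ)/def2-SVP in the gas phase for the trifluoromethyl member, 24.4 kcal/mol, and that for the acetoxy member, 25.0 kcal/mol, are about the same. I look at the two barriers once more. The barrier in electronic energy above the reactant at its lowest located minimum at B3LYP-D3(BJ)/def2-SVP in the gas phase for the trifluoromethyl member, 43.3 kcal/mol, and that for the acetoxy member, 42.4 kcal/mol, are about the same.

Back to the atom beside the change, N1. The charge on N1 at the transition state of the acetoxy member, -0.25 e, is more negative than that at the transition state of the trifluoromethyl member, -0.20 e. Does the charge on N1 at the transition state go along with the barrier here? In this pair the lower barrier in electronic energy above the reactant at its lowest located minimum at ωB97M-V/def2-TZVP//B3LYP-D3(BJ)/def2-SVP in the gas phase goes with the more negative charge on N1 at the transition state.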